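`Br[C:7]([CH:5]=[CH2:6])=[CH2:1].COC(=O)C[CH:9]=[O:2]`

The question is how high the barrier of this step stands, and how that number changes with its starting point, level of theory and medium.

Bromine sits on C7 of the diene `[CH2:6]=[CH:5][C:7](=[CH2:1])Br`, and C7 is joined to the terminal methylene C1 and to C5, which carries the other terminal methylene, C6. In `COC(=O)C[CH:9]=[O:2]` the aldehyde carbon C9 bears a methylene that links it to the ester group, and O2 is the carbonyl oxygen. The step as drawn is `Br[C:7]([CH:5]=[CH2:6])=[CH2:1].COC(=O)C[CH:9]=[O:2]>>COC(=O)C[C@@H:9]1[CH2:1][C:7](Br)=[CH:5][CH2:6][O:2]1`. As drawn, from left to right, this step is a hetero-Diels-Alder reaction of a diene with a heterodienophile. Two bonds form, C1-C9 and C6-O2, and the product holds a ring of six atoms with the bromine still on C7. C7-C5 rises to a double bond, and C1-C7, C5-C6 and C9-O2 drop to single bonds. At the transition state the reacting atoms form a ring of six atoms, and the path is exo.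

The forecaster reasoned that the carbonyl pi bond was strong and polarized and that the diene carried no electron-donating group. The forecaster thought that the bromine on C7 would barely change the frontier orbital energies. It thought that the ester group would activate the aldehyde only weakly through the methylene. The forecaster inferred its figure for the barrier from these points. For the reaction energy, the forecaster reasoned that a carbon-carbon pi bond and the strong carbonyl pi bond would give way to a carbon-carbon sigma bond and a carbon-oxygen sigma bond. It expected the step to release energy, and it thought that an all-carbon partner would give back more.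

Unless something else is named, barriers are counted from the separated molecules and given in electronic energy, in the gas phase, at ωB97M-V/def2-TZVP//B3LYP-D3(BJ)/def2-SVP. The calculation gives a 22.4 kcal/mol barrier in electronic energy above the separated molecules at ωB97M-V/def2-TZVP//B3LYP-D3(BJ)/def2-SVP in the gas phase. The blind forecast of 25.0 kcal/mol for the barrier in electronic energy above the separated molecules at ωB97M-V/def2-TZVP//B3LYP-D3(BJ)/def2-SVP in the gas phase proved 2.6 kcal/mol too high.

The two partners can also form a complex, and that minimum is a starting point of its own. The same saddle point then stands at a 25.3 kcal/mol barrier in electronic energy above the complex of the two partners at ωB97M-V/def2-TZVP//B3LYP-D3(BJ)/def2-SVP in the gas phase. Counted from the complex of the two partners the barrier in electronic energy at B3LYP-D3(BJ)/def2-SVP in the gas phase is 5.2 kcal/mol higher than counted from the separated molecules. The depth of the complex is no sharp number here: in a double-zeta basis close partners borrow each other's basis functions, and that lowers both the complex and the transition state by a few kcal/mol against the separated molecules.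

Next comes the level of theory. On the geometries optimised at B3LYP-D3(BJ)/def2-SVP, the saddle point's and those of the minima on both sides, the barrier in electronic energy above the separated molecules in the gas phase comes to 15.5 kcal/mol at B3LYP-D3(BJ)/def2-SVP, 20.5 kcal/mol at B3LYP-D3(BJ)/def2-TZVP, 22.8 kcal/mol at M06-2X/def2-TZVP, 13.8 kcal/mol at PBE0-D3(BJ)/def2-SVP and 22.4 kcal/mol at ωB97M-V/def2-TZVP. The next comparison changes the basis set alone. Set against B3LYP-D3(BJ)/def2-SVP, B3LYP-D3(BJ)/def2-TZVP//B3LYP-D3(BJ)/def2-SVP raises the barrier, counted from the separated molecules, by 5.0 kcal/mol; both barriers are in electronic energy in the gas phase. Two other functionals supply the remaining shifts. Set against B3LYP-D3(BJ)/def2-SVP, M06-2X/def2-TZVP//B3LYP-D3(BJ)/def2-SVP raises the barrier, counted from the separated molecules, by 7.3 kcal/mol; both barriers are in electronic energy in the gas phase. Set against B3LYP-D3(BJ)/def2-SVP, PBE0-D3(BJ)/def2-SVP//B3LYP-D3(BJ)/def2-SVP lowers the barrier, counted from the separated molecules, by 1.7 kcal/mol; both barriers are in electronic energy in the gas phase.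

The medium comes last, with two solvents and two continuum models for each. At B3LYP-D3(BJ)/def2-SVP, in electronic energy, a conductor-like polarizable continuum model of acetonitrile in place of the gas phase raises the barrier, counted from the separated molecules, by 2.5 kcal/mol; at B3LYP-D3(BJ)/def2-SVP, in electronic energy, the SMD (solvation model based on density) continuum model of acetonitrile in place of the gas phase raises the barrier, counted from the separated molecules, by 1.9 kcal/mol. The second solvent comes next. At B3LYP-D3(BJ)/def2-SVP, in electronic energy, a conductor-like polarizable continuum model of toluene in place of the gas phase raises the barrier, counted from the separated molecules, by 1.4 kcal/mol; at B3LYP-D3(BJ)/def2-SVP, in electronic energy, the SMD (solvation model based on density) continuum model of toluene in place of the gas phase raises the barrier, counted from the separated molecules, by 1.1 kcal/mol.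

The step leads to the ring. The path shows a -20.8 kcal/mol reaction energy in electronic energy between the minima at the two ends of the path at B3LYP-D3(BJ)/def2-SVP in the gas phase. It also shows a -22.0 kcal/mol reaction energy in electronic energy between the minima at the two ends of the path at ωB97M-V/def2-TZVP//B3LYP-D3(BJ)/def2-SVP in the gas phase. The calculation reaches a -30.9 kcal/mol reaction energy in electronic energy between the separate, relaxed molecules of the two sides at ωB97M-V/def2-TZVP//B3LYP-D3(BJ)/def2-SVP in the gas phase. The blind forecast of -20.0 kcal/mol for the reaction energy in electronic energy between the separate, relaxed molecules of the two sides at ωB97M-V/def2-TZVP//B3LYP-D3(BJ)/def2-SVP in the gas phase proved 10.9 kcal/mol too high.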